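Let us put both molecules on the board and read what sits where. The first is `[H]/[N:6]=[CH:9]/O`: N6 is doubly bonded to C9, N6 carries one hydrogen, and C9 carries a hydroxyl group and a hydrogen. The second is `C=[C:5]=[CH:4][CH2:2]N`: C5 is the middle carbon of an allene, with a terminal methylene on one side and C4 on the other. C4 is joined to C2, and C2 bears an amino group and the hydrogen H2. The product is `C=[C:5](/[CH:4]=[CH:2]\N)[CH:9](O)[NH2:6]`.

Now the bookkeeping. C9-C5 forms. N6-H2 forms. C2-H2 breaks. As drawn, C5-C4 drops to a single bond, C4-C2 rises to a double bond, and C9-N6 drops to a single bond. The reacting atoms C9, C5, C4, C2, H2 and N6 make a ring of six atoms at the transition state.

What would one say from the structures alone? The forecaster reasoned that the amino group on C2 would loosen the hold on H2 and steady positive character on that carbon. It thought the hydroxyl group would make C9 less electrophilic, while N6 should remain a good acceptor for the hydrogen. The forecaster judged the middle allene carbon to be the natural site of attack, and the conjugated product should pull the barrier down somewhat. The forecaster concluded that the cost would be that of an ordinary gas-phase group transfer lacking strong activation. On timing, it expected the carbon-carbon bond to build while H2 was still largely on C2, with the hydrogen transfer expected to finish around the saddle point. The saddle point should sit in the middle of the bond changes, and the whole event should run through with no intermediate.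

Before we walk the path we fix our terms: by bond order is meant the Wiberg bond order in the IAO basis. Also, energies are given in electronic energy at B3LYP-D3(BJ)/def2-SVP in the gas phase, unless something else is named, and a barrier is counted from the complex of the two partners.

We start where the hydrogen sits between its two partners and ask how close the two carbons are there: at 26% of the stretch of the path in which the bonds change the electronic energy at B3LYP-D3(BJ)/def2-SVP in the gas phase is 40.4 kcal/mol above the complex of the two partners, with C9-C5 at 2.55 Å (bond order 0.14), N6-H2 at 1.22 Å (0.54), C2-H2 at 1.52 Å (0.34). Just beyond that point comes the top of the path, where we find a barrier of 41.0 kcal/mol in electronic energy above the complex of the two partners at B3LYP-D3(BJ)/def2-SVP in the gas phase. Single points on the same geometries give a barrier of 49.0 kcal/mol in electronic energy above the complex of the two partners at ωB97M-V/def2-TZVP//B3LYP-D3(BJ)/def2-SVP in the gas phase. On the height, the blind forecast of 22.0 kcal/mol for the barrier in electronic energy above the complex of the two partners at B3LYP-D3(BJ)/def2-SVP in the gas phase was 19.0 kcal/mol too low.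

Where on the path is that top? The transition state lies at 31% of the stretch of the path in which the bonds change. The blind forecast that the transition state would be central holds: judged by how far the bond changes have come, the transition state is central.

What remains to look at is the gap between C9 and C5, so we move on toward the product end: at 74% of the stretch of the path in which the bonds change the electronic energy at B3LYP-D3(BJ)/def2-SVP in the gas phase is 23.7 kcal/mol above the complex of the two partners, with C9-C5 at 2.04 Å (bond order 0.66), N6-H2 at 1.02 Å (0.88), C2-H2 at 2.05 Å (0.04).

That leaves the question of sequence among the bonds. For the hydrogen, along the path C2-H2 and N6-H2 change together. Regarding the carbon-carbon bond against the hydrogen transfer, the blind forecast that C9-C5 would change before N6-H2 along the path does not hold: along the path N6-H2 changes before C9-C5. And as to whether anything interrupts the passage, the forecast that the path would run in one stage holds: along the path the bonds change in one stage.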